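The forecaster had the drawn structures and the list of bonds that change, and it had no number of the calculation. What it saw was this step: `C[Si](C)(C)[C:3]1=[C:5](C)[CH2:6][C:7](=[O:4])[CH2:1]1>>C[Si](C)(C)[C:3]([C:5](C)=[CH2:6])=[CH2:1].[C-:7]#[O+:4]`.

The step drawn here, read from left to right, is a cheletropic loss of carbon monoxide from a cyclic ketone to a diene.

What can be read from the drawing alone? The five-membered ring holds C1, C3, C5, C6 and C7, with O4 on C7 as the carbonyl oxygen. A trimethylsilyl group stands on C3 and a methyl group on C5, and the double bond of the ring joins those two carbons. Both bonds that break, C1-C7 and C6-C7, end at the carbonyl carbon. In the diene, C1-C3 and C5-C6 are double bonds and C3-C5 is a single bond. The drawing leaves open the height of the climb, the lengths of the breaking bonds at the saddle point, and where on the path that saddle point stands.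

The forecaster reasoned that losing two sigma bonds at once should be costly. It argued that the triple bond of carbon monoxide would be complete only at a late stage, and it concluded that the barrier should be high. The trimethylsilyl group was expected to stabilise developing electron deficiency at the adjacent position, and the methyl group was expected to do the same to a lesser degree. The forecaster inferred that these groups should lower the barrier modestly from that of the unsubstituted ring. It also expected them to stretch C1-C7 a little past C6-C7. The forecaster judged that both bonds should lie beyond a normal single bond yet short of separation. The forecaster pictured both bonds as partly broken and the diene as partly formed, and it concluded that the transition state should be central.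

Each of these claims now needs its number, and an energy needs its terms. What follows is electronic energy at ωB97M-V/def2-TZVP on geometries from B3LYP-D3(BJ)/def2-SVP in the gas phase wherever nothing else is named, with each barrier counted from the reactant at its lowest located minimum.

How high is the climb? The calculation gives a barrier of 57.8 kcal/mol in electronic energy above the reactant at its lowest located minimum at ωB97M-V/def2-TZVP//B3LYP-D3(BJ)/def2-SVP in the gas phase. The blind forecast of 48.0 kcal/mol for the barrier in electronic energy above the reactant at its lowest located minimum at ωB97M-V/def2-TZVP//B3LYP-D3(BJ)/def2-SVP in the gas phase lies 9.8 kcal/mol under the calculated value.

What does the whole step cost once carbon monoxide stands apart? The computed balance is a reaction energy of 27.7 kcal/mol in electronic energy between the separate, relaxed molecules of the two sides at ωB97M-V/def2-TZVP//B3LYP-D3(BJ)/def2-SVP in the gas phase.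

Next comes the geometry, one breaking bond at a time. For the bond from C7 to C1, the optimised structures give a C1-C7 distance of 1.53 Å at the reactant end of the path and a C1-C7 distance of 2.08 Å at the transition state. The forecast of 2.25 Å for C1-C7 is 0.17 Å longer than the calculated value.

The other breaking bond needs the same check, and there the calculation has a C6-C7 distance of 1.53 Å at the reactant end of the path and a C6-C7 distance of 2.16 Å at the transition state. The forecast of 2.12 Å for C6-C7 is 0.04 Å shorter than the calculated value and counts as a hit. C1-C7 at the transition state, 2.08 Å, is shorter than C6-C7, 2.16 Å. The forecast that C1-C7 would stretch a little past C6-C7 does not hold.

Distances alone leave the electrons unaccounted for, and a further convention is needed for them. Bond orders are Wiberg bond orders in the IAO basis and charges are IAO charges, at B3LYP-D3(BJ)/def2-SVP.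

What is left of the two breaking bonds? The saddle point carries C1-C7 with a bond order of 0.43 at the transition state and C6-C7 with a bond order of 0.38. And the bonds of the emerging diene? The same structure has C1-C3 with a bond order of 1.41, C5-C6 with a bond order of 1.42 and C3-C5 with a bond order of 1.36. The departing fragment shows C7-O4 with a bond order of 2.24.

Does the charge on the departing carbon change? The calculation assigns 0.39 e on C7 at the reactant end of the path and 0.21 e on C7 at the transition state.

Is there one event on this path, or several? The path runs in one stage.

Where, finally, does the saddle point stand? C1-C7 stands at 56% of its change in bond order at the transition state, and C6-C7 stands at 60% of its change in bond order. At the transition state, C6-C7 and C1-C7 are about equally far along, with a synchronicity of 0.96 at the transition state. On average the two breaking bonds stand at 58% of their change in bond order at the transition state. The blind forecast that the transition state would be central holds: this is a central transition state.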